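I start from the drawings. One partner is `N#C[c:4]1[cH:6][cH:8]o[cH:9]1`, a five-membered ring with one ring oxygen. C8 and C9 are the two ring carbons next to that oxygen. C4 carries the cyano group and is bonded to C9. C6 stands between C4 and C8. The other partner is `C=C[CH:7]=[O:3]`. Its carbonyl carbon C7 carries a vinyl group, and O3 is the carbonyl oxygen.

Two bonds form: C8-C7 forms and C9-O3 forms. C6-C4 rises to a double bond. C7-O3 drops to a single bond. The reacting atoms make a ring of six at the transition state, and the path is exo. The product is `C=C[C@H]1O[C@H]2O[C@@H]1C=C2C#N`.

Before any number I note the outside estimate. The forecaster reasoned that the five-membered ring must give up its cyclic stabilisation, which should push the barrier up. It thought the cyano group would make the ring a poorer diene toward this partner. The forecaster argued that the carbonyl double bond is strong and that its conjugation with the vinyl group would be given up. It reasoned that the new carbon-oxygen single bond should repay these costs, so the forecaster expected a reaction going mildly down in energy.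

Now I need a convention: unless something else is named, an energy here is an electronic energy at ωB97M-V/def2-TZVP on geometries from B3LYP-D3(BJ)/def2-SVP in the gas phase, and a barrier is counted from the separated molecules. For the saddle point the calculation gives a barrier in electronic energy above the separated molecules at ωB97M-V/def2-TZVP//B3LYP-D3(BJ)/def2-SVP in the gas phase that comes to 28.3 kcal/mol. On this height, the blind forecast of 31.0 kcal/mol for the barrier in electronic energy above the separated molecules at ωB97M-V/def2-TZVP//B3LYP-D3(BJ)/def2-SVP in the gas phase came out 2.7 kcal/mol too high. Next I look across to the product. The blind forecast of -5.0 kcal/mol for the reaction energy in electronic energy between the separate, relaxed molecules of the two sides at ωB97M-V/def2-TZVP//B3LYP-D3(BJ)/def2-SVP in the gas phase came out 9.6 kcal/mol too low.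

I change the kind of energy step by step. With zero-point energy I get a barrier in electronic energy with zero-point energy above the separated molecules at ωB97M-V/def2-TZVP//B3LYP-D3(BJ)/def2-SVP in the gas phase that comes to 29.6 kcal/mol. The enthalpy version is a barrier in enthalpy above the separated molecules at ωB97M-V/def2-TZVP//B3LYP-D3(BJ)/def2-SVP in the gas phase that comes to 28.9 kcal/mol. The free energy of activation is the gap in free energy between the transition state and the chosen starting point, with thermal and entropic terms included. Here it appears as a barrier in free energy (harmonic, 1 atm) above the separated molecules at ωB97M-V/def2-TZVP//B3LYP-D3(BJ)/def2-SVP in the gas phase that comes to 42.4 kcal/mol. Treating the low modes differently leaves me with a barrier in free energy (low modes after Grimme, 1 atm) above the separated molecules at ωB97M-V/def2-TZVP//B3LYP-D3(BJ)/def2-SVP in the gas phase that comes to 42.8 kcal/mol. Changing the standard state, I find a barrier in free energy (low modes after Grimme, 1 M) above the separated molecules at ωB97M-V/def2-TZVP//B3LYP-D3(BJ)/def2-SVP in the gas phase that comes to 40.9 kcal/mol.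

Finally I move the starting point of the count. The two partners form a complex, and from it I read a barrier in electronic energy above the complex of the two partners at ωB97M-V/def2-TZVP//B3LYP-D3(BJ)/def2-SVP in the gas phase that comes to 31.5 kcal/mol.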